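Start with what sits on the reacting atoms of `C[C:1]([O:7][C@H:6](C1OCCO1)[CH:3]=[CH2:8])=[CH2:4]`. O7 joins two carbons. On one side is C1, which carries a methyl group and a double bond to the methylene carbon C4. On the other side is C6, a stereocentre that carries a five-membered ring holding two oxygens, and also the vinyl group made of C3 and the methylene end C8. So the chain runs C4, C1, O7, C6, C3, C8, with a double bond at each end and the ether oxygen in the middle.

The product is `C[C:1](=[O:7])[CH2:4][CH2:8]/[CH:3]=[CH:6]/C1OCCO1`. Reading one drawing against the other gives the bond changes. C4-C8 forms, joining the two methylene ends. O7-C6 breaks. C1-O7 rises to a double bond, which leaves a methyl ketone. C6-C3 rises to a double bond next to the ring with the two oxygens. C4-C1 drops to a single bond, and C3-C8 drops to a single bond. The ring with the two oxygens and the methyl group are carried along unchanged.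

At the saddle point the reacting atoms form a ring of six atoms, in a chair shape. That geometry, and those of the minima on both sides, were optimised at B3LYP-D3(BJ)/def2-SVP; the other levels are single points on those structures.

For someone planning around this step, the questions are plain. How high is the barrier? How does the figure differ when the same structures are evaluated at another level? As for conventions, what follows is electronic energy at B3LYP-D3(BJ)/def2-SVP in the gas phase wherever nothing else is named, with each barrier counted from the reactant at its lowest located minimum.

The shifts come ahead of the barriers themselves. Taking one alternative, in electronic energy in the gas phase, the change from B3LYP-D3(BJ)/def2-SVP to M06-2X/def2-TZVP//B3LYP-D3(BJ)/def2-SVP raises the barrier, counted from the reactant at its lowest located minimum, by 6.8 kcal/mol. Taking the other, in electronic energy in the gas phase, the change from B3LYP-D3(BJ)/def2-SVP to PBE0-D3(BJ)/def2-TZVP//B3LYP-D3(BJ)/def2-SVP raises the barrier, counted from the reactant at its lowest located minimum, by 2.1 kcal/mol.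

Now the barriers, in the same order of levels. The calculation finds that on the geometries optimised at B3LYP-D3(BJ)/def2-SVP, the saddle point's and those of the minima on both sides, the barrier in electronic energy above the reactant at its lowest located minimum in the gas phase comes to 24.9 kcal/mol at B3LYP-D3(BJ)/def2-SVP, 31.7 kcal/mol at M06-2X/def2-TZVP and 27.0 kcal/mol at PBE0-D3(BJ)/def2-TZVP.

What does the step give back once the ketone is made? At the geometry's own level the result is a -20.3 kcal/mol reaction energy in electronic energy between the separate, relaxed molecules of the two sides at B3LYP-D3(BJ)/def2-SVP in the gas phase. Next comes a -18.4 kcal/mol reaction energy in electronic energy between the separate, relaxed molecules of the two sides at M06-2X/def2-TZVP//B3LYP-D3(BJ)/def2-SVP in the gas phase. The third value is a -21.5 kcal/mol reaction energy in electronic energy between the separate, relaxed molecules of the two sides at PBE0-D3(BJ)/def2-TZVP//B3LYP-D3(BJ)/def2-SVP in the gas phase.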